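`C=CCN1C(=O)[CH:6]=[CH:9]C1=O.C[C:2](=[O:7])[O:1][OH:5]`

Start with the alkene. C6 and C9 are joined by the double bond; each carries one hydrogen and sits right next to a carbonyl carbon. The ring has five members, closed through a nitrogen that bears an allyl group, and that group's double bond stays as drawn on both sides. On the other partner, C2 carries a methyl group, a doubly bonded O7 and a singly bonded O1. O1 is tied to O5, which holds H5. The whole thing as drawn: `C=CCN1C(=O)[CH:6]=[CH:9]C1=O.C[C:2](=[O:7])[O:1][OH:5]>>C=CCN1C(=O)[C@H:6]2[C@@H:9](C1=O)[O:5]2.C[C:2]([OH:7])=[O:1]`.

Now the bookkeeping. O5 ends up on both C6 and C9, so C6-O5 and C9-O5 form, and O5-O1 breaks. H5 goes from O5 to O7: O5-H5 breaks and H5-O7 forms. In the same step, C6-C9 drops to a single bond, C2-O7 drops to a single bond and O1-C2 rises to a double bond. That makes three bonds forming and two breaking. The product `C=CCN1C(=O)[C@H]2O[C@H]2C1=O` has a three-membered ring fused to the five-membered one, and `CC(=O)O` is the other product. The step drawn here, read from left to right, is an epoxidation of an alkene by a peracid (the Prilezhaev reaction).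

Two things are open. How high is the saddle point of this one step, once a convention is fixed? And how far does the quoted number move when the structures stay and only the level of the energy changes?

Convention for these notes: the setting, unless another is named: electronic energy, ωB97M-V/def2-TZVP//B3LYP-D3(BJ)/def2-SVP, the gas phase, with a barrier measured from the separated molecules. The step carries a barrier of 28.5 kcal/mol above the separated molecules, in electronic energy at ωB97M-V/def2-TZVP//B3LYP-D3(BJ)/def2-SVP in the gas phase.

That is one quotation of the saddle point. How does it read at the other levels on hand? One set of structures, the saddle point and the minima on both sides as optimised at B3LYP-D3(BJ)/def2-SVP, gives a barrier in electronic energy above the separated molecules in the gas phase of 15.8 kcal/mol at B3LYP-D3(BJ)/def2-SVP, 19.1 kcal/mol at B3LYP-D3(BJ)/def2-TZVP, 19.0 kcal/mol at PBE0-D3(BJ)/def2-SVP, 29.2 kcal/mol at ωB97X-D/def2-TZVP and 28.5 kcal/mol at ωB97M-V/def2-TZVP.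

Each of those can also be set against the level that produced the geometry, so I note the shifts one at a time. Going through them in turn, from B3LYP-D3(BJ)/def2-SVP to B3LYP-D3(BJ)/def2-TZVP//B3LYP-D3(BJ)/def2-SVP the barrier, counted from the separated molecules, rises by 3.3 kcal/mol; both barriers are in electronic energy in the gas phase. Next, from B3LYP-D3(BJ)/def2-SVP to PBE0-D3(BJ)/def2-SVP//B3LYP-D3(BJ)/def2-SVP the barrier, counted from the separated molecules, rises by 3.2 kcal/mol; both barriers are in electronic energy in the gas phase. Last of the three, from B3LYP-D3(BJ)/def2-SVP to ωB97X-D/def2-TZVP//B3LYP-D3(BJ)/def2-SVP the barrier, counted from the separated molecules, rises by 13.4 kcal/mol; both barriers are in electronic energy in the gas phase.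

Final question: where does the step lead? The calculation finds a -39.9 kcal/mol reaction energy between the minima at the two ends of the path, in electronic energy at B3LYP-D3(BJ)/def2-SVP in the gas phase. The step shows a -41.9 kcal/mol reaction energy between the minima at the two ends of the path, in electronic energy at ωB97M-V/def2-TZVP//B3LYP-D3(BJ)/def2-SVP in the gas phase.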